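The forecaster could see the two drawn molecules, the list of bonds that change, and the method to be used; it saw no energy, no length and no bond order. On the page, partner A is `NO[CH:8](N)[OH:9]`, which bears H9, H8, C8 and O9, and partner B is `[CH2:5]=[CH:7]C`, which bears C5 and C7. In partner A the carbon C8 carries the hydrogen H8, a hydroxyl group made of O9 and H9, an amino group and an aminooxy group. Partner B has a double bond between the inner carbon C7 and the end carbon C5. Two hydrogens cross over. C7-H8 forms and C5-H9 forms, while H8-C8 breaks and H9-O9 breaks. What remains of partner A is a carbonyl compound, and partner B ends up as propane. The reacting atoms close a ring of six atoms at the transition state.

The forecaster reasoned that the heteroatom groups on C8 should make H8 leave like a hydride toward C7, while H9 would travel like a proton to C5. It expected the new carbonyl group to be stabilised by its neighbouring donor atoms, and it thought that this help should already be felt on the way up. The forecaster argued that moving two hydrogens at once through a cyclic array would still be costly, and the barrier was guessed on that balance. For the geometry, the forecaster judged the bond from C8 to H8 to be soft, so that C7-H8 should be partly made at the top. It expected H9-O9 to be stretched to a smaller degree. The forecaster pictured both new bonds as under way with neither complete, and it concluded that the transition state would be central.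

Now the computed result, beginning with geometry. The optimised saddle point has C7-H8 at 1.48 Å at the transition state. The forecast of 1.50 Å for C7-H8 was 0.02 Å too long, which counts as a hit. The bond that gives up this hydrogen starts with H8-C8 at 1.11 Å at the reactant end of the path, and the calculation finds H8-C8 at 1.25 Å at the transition state. On the hydroxyl side the starting structure shows H9-O9 at 0.97 Å at the reactant end of the path, and the top of the path shows H9-O9 at 1.24 Å at the transition state. For this oxygen-hydrogen distance, the forecast of 1.15 Å for H9-O9 was 0.09 Å too short, which counts as a hit. But the guess that H9-O9 would be stretched to a smaller degree does not hold: it has lengthened more than H8-C8. The receiving end of the alkene has C5-H9 at 1.35 Å.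

How far has each bond come? A word on definitions: the bond orders are of Wiberg's kind, in the IAO basis and the charges are IAO charges, at B3LYP-D3(BJ)/def2-SVP. On the hydroxyl side, H9-O9 stands at 48% of its change in bond order at the transition state, and C5-H9 stands at 46% of its change in bond order. On the side of C8, H8-C8 stands at 36% of its change in bond order, and C7-H8 stands at 36% of its change in bond order. Over the whole set, the four forming and breaking bonds have made 42% of their change in bond order on average, and the structure carries a synchronicity of 0.92 at the transition state. As to where the saddle point lies, the blind forecast that the transition state would be central holds: the saddle point is central.

That leaves the energy. By convention, barriers are counted from the complex of the two partners; unless something else is named they are given in electronic energy, in the gas phase, at ωB97M-V/def2-TZVP//B3LYP-D3(BJ)/def2-SVP. The products lie at a reaction energy in electronic energy between the minima at the two ends of the path at ωB97M-V/def2-TZVP//B3LYP-D3(BJ)/def2-SVP in the gas phase that comes to -34.1 kcal/mol. The climb to the six-atom ring comes out as a 40.7 kcal/mol barrier in electronic energy above the complex of the two partners at ωB97M-V/def2-TZVP//B3LYP-D3(BJ)/def2-SVP in the gas phase. The blind forecast of 39.0 kcal/mol for the barrier in electronic energy above the complex of the two partners at ωB97M-V/def2-TZVP//B3LYP-D3(BJ)/def2-SVP in the gas phase was 1.7 kcal/mol too low, which counts as a hit.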